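What barrier does each level of theory give for the step `C[N+:4](=[CH2:8])[N-:7]C(=O)C(F)(F)F.C/[CH:5]=[CH:2]\CC#N>>C[N:4]1[CH2:8][C@@H:5](C)[C@@H:2](CC#N)[N:7]1C(=O)C(F)(F)F`, when all the levels stand on the same optimised structures, and how far does each value lie from that of the geometry's own level?

Two bonds have to be made: C8-C5 and N7-C2. C8-N4 drops to a single bond, and C5-C2 drops to a single bond. The dipole `[CH2:8]=[N+:4](C)[N-:7]C(=O)C(F)(F)F` has a positive charge on N4, which carries a methyl group and the methylene end C8, and a negative charge on N7, which carries the trifluoroacetyl group. The alkene `C/[CH:5]=[CH:2]\CC#N` has a methyl group on C5 and a cyanomethyl group on C2. The product `C[C@@H]1CN(C)N(C(=O)C(F)(F)F)[C@@H]1CC#N` is a five-membered ring with its two nitrogen atoms side by side.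

The step drawn here, read from left to right, is a 1,3-dipolar cycloaddition of an azomethine imine to an alkene.

The saddle point of this step has the endo shape. It and the minima on both sides were optimised at B3LYP-D3(BJ)/def2-SVP in the gas phase, and every other level is a single point on those geometries. How high is the barrier at each level? And how large is each shift against the geometry's own level?

Unless something else is named, an energy here is an electronic energy at B3LYP-D3(BJ)/def2-SVP in the gas phase and a barrier is counted from the separated molecules. On that footing the step faces a barrier of 4.3 kcal/mol at B3LYP-D3(BJ)/def2-SVP in the gas phase, in electronic energy, above the separated molecules. Two further levels keep the basis set of the geometry and change the functional. The first of them yields a barrier of 3.9 kcal/mol at PBE0-D3(BJ)/def2-SVP//B3LYP-D3(BJ)/def2-SVP in the gas phase, in electronic energy, above the separated molecules. The second yields a barrier of 7.5 kcal/mol at ωB97X-D/def2-SVP//B3LYP-D3(BJ)/def2-SVP in the gas phase, in electronic energy, above the separated molecules. Two remaining levels share one functional and differ in basis set. This pair opens with a barrier of 7.7 kcal/mol at M06-2X/6-31G(d)//B3LYP-D3(BJ)/def2-SVP in the gas phase, in electronic energy, above the separated molecules. It closes with a barrier of 13.2 kcal/mol at M06-2X/def2-TZVP//B3LYP-D3(BJ)/def2-SVP in the gas phase, in electronic energy, above the separated molecules.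

What separates the two sides of the step? The calculation starts here from a -45.8 kcal/mol reaction energy at B3LYP-D3(BJ)/def2-SVP in the gas phase, in electronic energy, between the separate, relaxed molecules of the two sides. The two levels that change the functional give a -54.1 kcal/mol reaction energy at PBE0-D3(BJ)/def2-SVP//B3LYP-D3(BJ)/def2-SVP in the gas phase, in electronic energy, between the separate, relaxed molecules of the two sides and a -53.8 kcal/mol reaction energy at ωB97X-D/def2-SVP//B3LYP-D3(BJ)/def2-SVP in the gas phase, in electronic energy, between the separate, relaxed molecules of the two sides. The remaining pair gives a -52.0 kcal/mol reaction energy at M06-2X/6-31G(d)//B3LYP-D3(BJ)/def2-SVP in the gas phase, in electronic energy, between the separate, relaxed molecules of the two sides and a -43.8 kcal/mol reaction energy at M06-2X/def2-TZVP//B3LYP-D3(BJ)/def2-SVP in the gas phase, in electronic energy, between the separate, relaxed molecules of the two sides.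

Now each barrier is set against the geometry's own level, with the levels in the order used above. To begin with, going from B3LYP-D3(BJ)/def2-SVP to PBE0-D3(BJ)/def2-SVP//B3LYP-D3(BJ)/def2-SVP, in electronic energy in the gas phase, moves the barrier, counted from the separated molecules, by 0.4 kcal/mol: the two values count as about the same. For the second level on that basis set, going from B3LYP-D3(BJ)/def2-SVP to ωB97X-D/def2-SVP//B3LYP-D3(BJ)/def2-SVP, in electronic energy in the gas phase, raises the barrier, counted from the separated molecules, by 3.2 kcal/mol. Within the remaining pair, going from B3LYP-D3(BJ)/def2-SVP to M06-2X/6-31G(d)//B3LYP-D3(BJ)/def2-SVP, in electronic energy in the gas phase, raises the barrier, counted from the separated molecules, by 3.4 kcal/mol. Finally, going from B3LYP-D3(BJ)/def2-SVP to M06-2X/def2-TZVP//B3LYP-D3(BJ)/def2-SVP, in electronic energy in the gas phase, raises the barrier, counted from the separated molecules, by 8.9 kcal/mol.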